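Question: for the attack of methoxide on the dimethyl-substituted epoxide at its substituted ring carbon, follow the path from reactants to product and say where the top lies, how high it is and in which order the two bonds change.

At the reactant end there are two separate species. One is the anion `C[O-:3]`, whose oxygen O3 carries the formal negative charge and one methyl group. The other is `C[C:2]1(C)C[O:4]1`, a three-membered ring made of one oxygen and two carbons. In that ring C2 bears two methyl groups and is bonded to the ring oxygen O4 and to the ring methylene carbon. The product is `C[O:3][C:2](C)(C)C[O-:4]`. Reading the two sides against each other gives the whole list of changes. O3-C2 forms, which turns the methoxide oxygen into an ether oxygen on the carbon with the two methyl groups. C2-O4 breaks, which opens the ring and leaves O4 as an alkoxide oxygen on the methylene carbon. The formal charge therefore passes from O3 to O4, and C2 keeps four neighbours at both ends.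

Three things are open. Where on the path does the transition state lie? How high is it? Do the forming bond and the breaking bond change at once, or one after the other?

To follow the bonds a measure is needed: the bond orders are of Wiberg's kind, in the IAO basis. The energies need a convention as well: what follows is electronic energy at B3LYP-D3(BJ)/ma-def2-SVP (with p functions on hydrogen) in a conductor-like polarizable continuum model of methanol wherever nothing else is named, with each barrier counted from the complex of the two partners; the geometries were optimised in that medium too.

The place to begin looking is near the start of the stretch, at the distance between O3 and C2 and at the ring bond from C2 to O4. The calculation finds that at 5% of the stretch of the path in which the bonds change the electronic energy at B3LYP-D3(BJ)/ma-def2-SVP (with p functions on hydrogen) in a conductor-like polarizable continuum model of methanol is 10.8 kcal/mol above the complex of the two partners, with O3-C2 at 2.59 Å (bond order 0.03), C2-O4 at 1.58 Å (0.78).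

Next comes the search for the top of the profile, and the transition state lies at 34% of the stretch of the path in which the bonds change. Its height comes out as a barrier of 17.6 kcal/mol in electronic energy above the complex of the two partners at B3LYP-D3(BJ)/ma-def2-SVP (with p functions on hydrogen) in a conductor-like polarizable continuum model of methanol. A single-point energy on the same geometries yields a barrier of 19.8 kcal/mol in electronic energy above the complex of the two partners at ωB97M-V/def2-TZVP//B3LYP-D3(BJ)/ma-def2-SVP (with p functions on hydrogen) in a conductor-like polarizable continuum model of methanol.

Beyond the top, the thing to watch is again the same pair of contacts at C2, the incoming oxygen on one side and the departing ring oxygen on the other. What do their lengths and bond orders look like near the middle of the stretch? In the computed path, at 52% of the stretch of the path in which the bonds change the electronic energy at B3LYP-D3(BJ)/ma-def2-SVP (with p functions on hydrogen) in a conductor-like polarizable continuum model of methanol is 14.7 kcal/mol above the complex of the two partners, with O3-C2 at 2.15 Å (bond order 0.38), C2-O4 at 2.04 Å (0.31).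

The last question concerns the sequence of the two changes, which is settled by tracking both bond orders from one end of the stretch to the other. As for that sequence, along the path O3-C2 lags behind C2-O4.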